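Let me start with the drawing. I have two molecules, `[CH:9]#[N+:7][S-:4]` and `CC[C:5](C(C)(C)C)=[O:3]`. The first is a chain of three heavy atoms. C9 carries one hydrogen, N7 stands in the middle with a formal plus charge, and S4 stands at the other end with a formal minus charge. S4 carries no group at all. The second molecule is a ketone. Its carbonyl carbon C5 carries an ethyl group and a tert-butyl group. O3 is bonded to C5 alone.

The chain has two ends and the carbonyl has two atoms. I can pair them in two ways. I write down the direct pairing: `[CH:9]#[N+:7][S-:4].CC[C:5](C(C)(C)C)=[O:3]>>CC[C@@:5]1(C(C)(C)C)[CH:9]=[N:7][S:4][O:3]1`. The carbon to dipole carbon path: this way round is one of two ways in which these two partners could add; calculation alone does not settle which way such partners take in an experiment. On this path C9-C5 forms and S4-O3 forms, and the product is `CC[C@@]1(C(C)(C)C)C=NSO1`.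

Now I swap the ends. The carbon to dipole sulfur path is drawn `[CH:9]#[N+:7][S-:4].CC[C:5](C(C)(C)C)=[O:3]>>CC[C@:5]1(C(C)(C)C)[S:4][N:7]=[CH:9][O:3]1`. Here C9-O3 forms and S4-C5 forms, and the product is `CC[C@@:5]1(C(C)(C)C)[O:3][CH:9]=[N:7][S:4]1`. Each product as drawn holds a five-membered ring. On both paths C5-O3 drops to a single bond. C9-N7 is drawn triple on the left and double on the right.

I have three questions now. How far has each new bond come at its transition state? How high is each barrier? What sets the two transition states apart?

I fix my terms for the bonds and the charges: charges are IAO charges and bond orders are Wiberg bond orders in the IAO basis, at B3LYP-D3(BJ)/def2-SVP.

I take the direct pairing and look at its two new bonds. C9-C5 has covered 45% of the way to its product bond order at the transition state of the carbon to dipole carbon path, and S4-O3 has covered 30% of the way to its product bond order.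

I move to the swapped pairing and do the same. C9-O3 has covered 33% of the way to its product bond order at the transition state of the carbon to dipole sulfur path, and S4-C5 has covered 31% of the way to its product bond order.

Next come the heights, and I need a convention for them: energies are given in electronic energy at ωB97M-V/def2-TZVP//B3LYP-D3(BJ)/def2-SVP in the gas phase, unless something else is named, and a barrier is counted from the separated molecules. Both paths start from the same two molecules, and I count from that one zero. How high is each barrier? In the calculation, from the carbon to dipole carbon path to the carbon to dipole sulfur path the barrier in electronic energy above the separated molecules at ωB97M-V/def2-TZVP//B3LYP-D3(BJ)/def2-SVP in the gas phase goes down by 14.0 kcal/mol, from 20.5 kcal/mol to 6.5 kcal/mol.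

That gives me the verdict. The carbon to dipole sulfur path is favoured over the carbon to dipole carbon path, of the paths computed.

I also want the same two barriers from the geometry calculation. The barrier in electronic energy above the separated molecules at B3LYP-D3(BJ)/def2-SVP in the gas phase on the carbon to dipole sulfur path, 3.1 kcal/mol, is lower than that on the carbon to dipole carbon path, 15.8 kcal/mol.

What about the two products? The reaction energy in electronic energy between the separate, relaxed molecules of the two sides at ωB97M-V/def2-TZVP//B3LYP-D3(BJ)/def2-SVP in the gas phase on the carbon to dipole carbon path, -24.8 kcal/mol, is higher than that on the carbon to dipole sulfur path, -40.0 kcal/mol.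

Now I go back to the transition states, one question at a time. How do the two new bonds of the swapped pairing stand against each other? C9-O3 and S4-C5 are about equally far along at the transition state of the carbon to dipole sulfur path. Where do the saddle points sit along their paths? In the calculation, the transition state is early in both paths.

I turn to the charges, atom by atom. I begin at the sulfur end of the chain. The charge on S4 at the transition state of the carbon to dipole sulfur path, -0.07 e, is more negative than that at the transition state of the carbon to dipole carbon path, 0.24 e.

I cross to the carbonyl. The direct pairing shows C5 with a charge of 0.27 e at the transition state of the carbon to dipole carbon path and O3 with a charge of -0.47 e. The swapped pairing shows C5 with a charge of 0.33 e at the transition state of the carbon to dipole sulfur path and O3 with a charge of -0.42 e.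

One atom remains, the carbon end of the chain. The charge on C9 at the transition state of the carbon to dipole sulfur path, 0.09 e, is more positive than that at the transition state of the carbon to dipole carbon path, -0.05 e.

Does the charge on C9 go along with the barrier here?

In this pair the lower barrier in electronic energy above the separated molecules at ωB97M-V/def2-TZVP//B3LYP-D3(BJ)/def2-SVP in the gas phase goes with the more positive charge on C9 at the transition state.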